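How high is the barrier when this nitrogen attacks the far end of its own chain? Let us write the step on the board: `C[C@H](C(N)=O)[N:8](CCC[CH2:3][Br:5])Cc1ccc(OCc2ccccc2Cl)cc1>>C[C@H](C(N)=O)[N+:8]1(Cc2ccc(OCc3ccccc3Cl)cc2)CCC[CH2:3]1.[Br-:5]`. The drawing shows a displacement of bromide by an amine of the same chain, which closes a ring.

We begin with the drawing. N8 carries three groups: a chain of four carbons, a benzyl group whose ring bears an ether oxygen opposite the benzylic carbon, and a stereogenic carbon holding a methyl group and a primary amide. That ether oxygen carries a second benzyl group, with chlorine on its ring. C3 is the methylene end of the chain, and Br5 sits on it.

N8-C3 forms and C3-Br5 breaks. One bond forms and one breaks, and the other connections stay as drawn. The ring in the product has five members, four carbons and one nitrogen. In the product N8 has four carbon neighbours and a formal positive charge, and bromide stands apart as an anion.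

Now we ask what the saddle point looks like. How far apart are N8 and C3 there, and how far are C3 and Br5? For comparison, the optimised structures give C3-Br5 measuring 1.95 Å at the path's reactant end and an N8-C3 distance of 1.52 Å at the path's end. For the saddle point itself, the calculation places N8-C3 at 2.04 Å and C3-Br5 at 2.46 Å in the transition structure.

How much bond does each pair carry in that structure? GFN2-xTB provided the bond orders, of Wiberg's kind. We find a bond order of 0.33 for N8-C3 in the transition structure and a bond order of 0.56 for C3-Br5.

That brings us back to our opening question, and to a second one: where does the step finish? OrbMol v2 (a neural network potential) yielded geometries and energies. For the energies we turn to now, the zero is the starting minimum, with gas-phase electronic energy, except where stated. This step carries a barrier of 26.7 kcal/mol. It closes with a reaction energy of -8.7 kcal/mol, from the first minimum to the last, the products lying together as an ion pair. The path began from one initial conformer. The potential imitates ωB97M-V with def2-TZVPD.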